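Start with the groups, as the drawing shows them: `CC(C)C[C:3]#[N+:4][CH-:6]/[C:8](C)=[N:1]/C>>CC(C)C[c:3]1[n:1](C)[c:8](C)[cH:6][n:4]1`. On the left, C3 carries an isobutyl group and is triply bonded to N4, which bears the formal positive charge. N4 is bonded to C6, which holds one hydrogen and the formal negative charge. C6 is joined to C8, which carries a methyl group and a double bond to N1, and N1 carries a methyl group of its own.

C3 and N1 are the atoms that must meet, and C3-N1 is the bond that forms. The product is drawn with a five-membered ring of C3, N1, C8, C6 and N4, with the isobutyl group on C3, methyl groups on N1 and C8, and the hydrogen on C6.

The step drawn here, read from left to right, is a ring closure of a C-imidoyl nitrile ylide to an imidazole.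

The saddle point and the minima on both sides were optimised at B3LYP-D3(BJ)/def2-SVP, and every other level here is a single point on those geometries. Two questions are open. How high is the barrier at the level of the geometry? And what does each single point give for the same saddle point?

Barriers are counted from the reactant at its lowest located minimum; unless something else is named they are given in electronic energy, in the gas phase, at B3LYP-D3(BJ)/def2-SVP. For the level of the geometry, the calculation finds a barrier of 2.5 kcal/mol in electronic energy above the reactant at its lowest located minimum at B3LYP-D3(BJ)/def2-SVP in the gas phase.

Now the single points, one at a time. The first of them brings a barrier of 2.4 kcal/mol in electronic energy above the reactant at its lowest located minimum at B3LYP/def2-SVP//B3LYP-D3(BJ)/def2-SVP in the gas phase. Next comes a barrier of 2.4 kcal/mol in electronic energy above the reactant at its lowest located minimum at PBE0-D3(BJ)/def2-SVP//B3LYP-D3(BJ)/def2-SVP in the gas phase. A third single point yields a barrier of 1.8 kcal/mol in electronic energy above the reactant at its lowest located minimum at PBE0-D3(BJ)/def2-TZVP//B3LYP-D3(BJ)/def2-SVP in the gas phase. The fourth has a barrier of 2.6 kcal/mol in electronic energy above the reactant at its lowest located minimum at M06-2X/6-311+G(d,p)//B3LYP-D3(BJ)/def2-SVP in the gas phase. The fifth gives a barrier of 1.2 kcal/mol in electronic energy above the reactant at its lowest located minimum at ωB97M-V/def2-TZVP//B3LYP-D3(BJ)/def2-SVP in the gas phase.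

What energy separates the two sides of the step? For the level of the geometry, the step has a reaction energy of -59.3 kcal/mol in electronic energy between the separate, relaxed molecules of the two sides at B3LYP-D3(BJ)/def2-SVP in the gas phase. The single points then give a reaction energy of -59.0 kcal/mol in electronic energy between the separate, relaxed molecules of the two sides at B3LYP/def2-SVP//B3LYP-D3(BJ)/def2-SVP in the gas phase and a reaction energy of -66.8 kcal/mol in electronic energy between the separate, relaxed molecules of the two sides at PBE0-D3(BJ)/def2-SVP//B3LYP-D3(BJ)/def2-SVP in the gas phase. Next stand a reaction energy of -65.1 kcal/mol in electronic energy between the separate, relaxed molecules of the two sides at PBE0-D3(BJ)/def2-TZVP//B3LYP-D3(BJ)/def2-SVP in the gas phase and a reaction energy of -65.1 kcal/mol in electronic energy between the separate, relaxed molecules of the two sides at M06-2X/6-311+G(d,p)//B3LYP-D3(BJ)/def2-SVP in the gas phase. The series closes with a reaction energy of -66.6 kcal/mol in electronic energy between the separate, relaxed molecules of the two sides at ωB97M-V/def2-TZVP//B3LYP-D3(BJ)/def2-SVP in the gas phase.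

How large is each shift of the barrier against the level of the geometry, and in which direction? Taking the single points in the same order, set against B3LYP-D3(BJ)/def2-SVP, B3LYP/def2-SVP//B3LYP-D3(BJ)/def2-SVP moves the barrier, counted from the reactant at its lowest located minimum, by 0.1 kcal/mol, which counts as about the same, both in electronic energy in the gas phase. For the second one, set against B3LYP-D3(BJ)/def2-SVP, PBE0-D3(BJ)/def2-SVP//B3LYP-D3(BJ)/def2-SVP moves the barrier, counted from the reactant at its lowest located minimum, by 0.1 kcal/mol, which counts as about the same, both in electronic energy in the gas phase. For the third, set against B3LYP-D3(BJ)/def2-SVP, PBE0-D3(BJ)/def2-TZVP//B3LYP-D3(BJ)/def2-SVP moves the barrier, counted from the reactant at its lowest located minimum, by 0.7 kcal/mol, which counts as about the same, both in electronic energy in the gas phase. For the fourth, set against B3LYP-D3(BJ)/def2-SVP, M06-2X/6-311+G(d,p)//B3LYP-D3(BJ)/def2-SVP moves the barrier, counted from the reactant at its lowest located minimum, by 0.1 kcal/mol, which counts as about the same, both in electronic energy in the gas phase. For the fifth, set against B3LYP-D3(BJ)/def2-SVP, ωB97M-V/def2-TZVP//B3LYP-D3(BJ)/def2-SVP lowers the barrier, counted from the reactant at its lowest located minimum, by 1.3 kcal/mol, both in electronic energy in the gas phase.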